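In `C[N+:7](=[CH2:4])[C-:3](C#N)[C:1](C1CCC1)=[O:5]>>C[N:7]1[CH2:4][O:5][C:1](C2CCC2)=[C:3]1C#N`, which bonds have to be made and broken, and what is each molecule?

As drawn, from left to right, this step is a ring closure of an acyl azomethine ylide to a 4-oxazoline.

C4-O5 is the one new bond, and it links the methylene carbon C4 to the carbonyl oxygen O5. No atom parts from a partner in this drawing. Among the drawn bonds, N7-C4 drops to a single bond, C1-O5 drops to a single bond, and C3-C1 rises to a double bond.

The reactant is an open chain apart from its cyclobutyl group. N7 carries a methyl group and a formal positive charge, and it is joined to C4 by a double bond and to C3 by a single bond. C3 carries the formal negative charge, the cyano group and the acyl carbon C1. C1 carries the cyclobutyl group and the double bond to O5.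

The product is a neutral molecule with no formal charges. Its new ring has five members: the nitrogen, the methylene carbon, the oxygen and the two carbons of the double bond. The cyclobutyl group and the cyano group stand on the two ends of that double bond, and the methyl group stands on the ring nitrogen.

Each reaction energy is taken between the reactant and the product, each at its lowest located minimum; the energies are electronic, in the gas phase; both levels are run on one set of geometries, from B3LYP-D3(BJ)/def2-SVP.

From B3LYP/def2-SVP to B3LYP-D3(BJ)/def2-SVP this step's reaction energy goes from -4.0 kcal/mol to -2.7 kcal/mol: the reaction energy shifts by +1.3 kcal/mol.

In this class, with 55 steps counted, the same change of level shifts the reaction energy by +1.0 kcal/mol in the median, by +0.4 kcal/mol to +1.7 kcal/mol in eight of ten; this step is among those counted and lies inside that span.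

Given a further step of the class, add 1.0 kcal/mol to its reaction energy at B3LYP/def2-SVP to estimate the one at B3LYP-D3(BJ)/def2-SVP, usually to within 0.7 kcal/mol, that span's farthest reach from its median; it is the shift's spread that the margin measures: how near either level comes to the true value is another matter; in this class the margin exceeds half of the median shift (0.7 kcal/mol against 1.0 kcal/mol): eight of ten counted steps shift the same way, by anything from +0.4 kcal/mol to +1.7 kcal/mol, so the rule gives the direction rather than the size.

On this step: -4.0 kcal/mol plus 1.0 kcal/mol gives -3.0 kcal/mol; the value computed at B3LYP-D3(BJ)/def2-SVP is -2.7 kcal/mol; the difference, 0.3 kcal/mol, is inside the margin; without the median shift the two values lie 1.3 kcal/mol apart.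

How often such an estimate holds was counted on some computed cases of the class; for further cases it may hold less often.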